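`C=[C:6](/[C:4](N)=[CH:2]\[NH2:7])[CH2:8]O`

Study notes, one step. C8 carries a hydroxyl group and is bonded to C6. C6 also carries a terminal methylene group, and its other neighbour, C4, carries an amino group. C4 is double-bonded to C2, C2 bears N7, and N7 holds H7, the hydrogen that moves.

The reaction as drawn: `C=[C:6](/[C:4](N)=[CH:2]\[NH2:7])[CH2:8]O>>O[CH3:8].[H]/[N:7]=[CH:2]/[C:4](N)=[C:6]=C`.

Reading across the arrow, C8-H7 forms, while N7-H7 and C8-C6 break. N7-C2 rises to a double bond, C4-C6 rises to a double bond, and C4-C2 drops to a single bond. At the transition state the reacting atoms H7, N7, C2, C4, C6 and C8 form a ring of six atoms.

The forecaster reasoned that the step should be costly because the hydroxyl group on C8 would give C8-C6 little help in breaking. The forecaster expected a late transition state with C8-C6 substantially stretched. It judged that the cumulated product would be less stable than the conjugated reactant. The forecaster reasoned that H7 should leave N7 with little resistance. The forecaster concluded that C8-H7 would change before C8-C6, and that everything would run in a single stage with no intermediate.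

Now the calculation. Unless something else is named, an energy here is an electronic energy at B3LYP-D3(BJ)/def2-SVP in the gas phase, and a barrier is counted from the minimum at the reactant end of the path. Also, bond orders are Wiberg bond orders in the IAO basis.

The atoms to watch are C8, C6 and H7. 24% into the stretch of the path in which the bonds change, the electronic energy at B3LYP-D3(BJ)/def2-SVP in the gas phase stands at 54.9 kcal/mol above the minimum at the reactant end of the path; C8-H7 is 2.06 Å long (bond order 0.03), N7-H7 is 1.02 Å long (0.86), C8-C6 is 2.13 Å long (0.70).

Where does the transition state lie? The transition state comes at 65% of the stretch of the path in which the bonds change. On its position, the blind forecast that the transition state would be late does not hold: judged by how far the bond changes have come, the transition state is central.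

The climb comes out as a 76.2 kcal/mol barrier in electronic energy above the minimum at the reactant end of the path at B3LYP-D3(BJ)/def2-SVP in the gas phase. Beside it stands an 83.1 kcal/mol barrier in electronic energy above the minimum at the reactant end of the path at ωB97M-V/def2-TZVP//B3LYP-D3(BJ)/def2-SVP in the gas phase. The blind forecast of 50.0 kcal/mol for the barrier in electronic energy above the minimum at the reactant end of the path at B3LYP-D3(BJ)/def2-SVP in the gas phase lies 26.2 kcal/mol under the calculated value.

Do the bonds change together or one after the other? Along the path N7-H7 lags behind C8-C6. For the carbon skeleton, C8-C6 is half changed at 47% of the stretch of the path in which the bonds change. For the new bond to H7, C8-H7 is half changed at 69% of that stretch. The blind forecast that C8-H7 would change before C8-C6 along the path does not hold: along the path C8-C6 changes before C8-H7. On the overall shape of the path, the forecast that the path would run in one stage holds: the path has a single stage.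

Now H7, sitting between N7 and C8. 75% into the stretch of the path in which the bonds change, the electronic energy at B3LYP-D3(BJ)/def2-SVP in the gas phase stands at 66.2 kcal/mol above the minimum at the reactant end of the path; C8-H7 is 1.23 Å long (bond order 0.69), N7-H7 is 1.49 Å long (0.22), C8-C6 is 2.53 Å long (0.08). At 75% of that stretch the path is not yet at its end: the energy there lies 34.2 kcal/mol above the minimum at the product end of the path. The calculation gives a 32.0 kcal/mol reaction energy in electronic energy between the minima at the two ends of the path at B3LYP-D3(BJ)/def2-SVP in the gas phase.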